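The forecaster had the drawn structures, the list of bonds that change, and the method and medium of the calculation; it had no energy, no length and no bond order. The reactant is `CNN(N)[CH2:8][CH:9](N)[OH:5]`. In it the methylene carbon C8 is bonded to a triazane nitrogen and to C9, and C9 bears an amino group and the hydroxyl group made of O5 and H5. The products are `N[CH:9]=[O:5]` and `CNN(N)[CH3:8]`. Set side by side, the drawings show that O5-H5 breaks, C9-C8 breaks and C8-H5 forms, while C9-O5 rises to a double bond. The reacting atoms C8, C9, O5 and H5 form a ring of four atoms at the saddle point.

The forecaster reasoned that a ring this small would give poor orbital overlap for the hydrogen handed from oxygen to carbon. It expected the barrier to be very high on that ground. The forecaster thought the substituents would matter only slightly. The amino group on C9 was expected to support the developing carbonyl group by lone-pair donation and to trim the barrier somewhat. The triazane nitrogen on C8 was thought to steady some negative character on that carbon as C9-C8 stretched. The forecaster judged that neither effect would make up for the poor geometry. For the geometry it expected C9-C8 to be substantially stretched and H5 to be shared, with O5-H5 clearly lengthened. The forecaster concluded that the transition state would be central, since it pictured both breaking bonds at a similar, intermediate stage.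

The RGD1 data set gives the saddle point and the energies: electronic energies at B3LYP-D3/TZVP in the gas phase, each side as the set optimised it, each molecule on its own. Ours, on the set's geometries, are the bond orders (Wiberg, IAO basis) and the IAO charges, at B3LYP-D3(BJ)/def2-SVP. The set assigned the saddle point to this reaction with a trained classifier, and it reports no path followed from it at a DFT level.

The geometry of the four-atom ring comes before the energies. For the bond between the two carbon atoms, the optimised saddle point has C9-C8 at 2.57 Å at the transition state, and the forecast of 2.10 Å for C9-C8 came out 0.47 Å too short. The hydroxyl bond is found as O5-H5 at 1.03 Å; here the forecast of 1.30 Å for O5-H5 came out 0.27 Å too long. The new contact between the methylene carbon and the hydrogen appears as C8-H5 at 1.90 Å.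

The bond orders describe the same picture in another measure. Among the two breaking bonds, the bond order of C9-C8 at the transition state, 0.24, is smaller than that of O5-H5, 0.64. The carbonyl bond in the making has a C9-O5 bond order of 1.22 at the transition state. Expressed as shares of the change between reactant and products: C9-C8 has made 75% of its change in bond order, whereas O5-H5 has made 26% of its change in bond order. The two breaking bonds are thus further apart in their progress than the forecaster pictured. For the forming bond, C8-H5 has made 18% of its change in bond order. Over the whole set, on average the three forming and breaking bonds stand at 39% of their change in bond order. As to where the saddle point lies between the two sides, the blind forecast that the transition state would be central does not hold: the saddle point is early.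

The energies remain. The two sides differ by a reaction energy of -3.8 kcal/mol. For the back reaction, in which formamide and the methylated triazane recombine, the data set has a 72.5 kcal/mol reverse barrier above the separate products. In the forward direction the calculation gives a barrier above the reactant that comes to 68.8 kcal/mol, and the blind forecast of 70.0 kcal/mol for the barrier came out 1.2 kcal/mol too high, which counts as a hit.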